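Student: How high is the barrier for closing this diene to the cyclobutene, and how near did a forecast made from the structures alone come?

Let us begin with what the forecaster could see, and what stayed hidden from it. It had the open chain `C/[CH:9]=[C:5](O)\[C:2](N)=[CH:6]/N`, the ring `C[C@@H:9]1[C:5](O)=[C:2](N)[C@H:6]1N`, the bonds that change, and the method that was to be used. It had no energy, no length and no bond order from the calculation.

The drawn structures already tell a good deal. The chain of four carbons runs from C9 through C5 and C2 to C6. C9 carries a methyl group, C5 a hydroxy group, and C2 and C6 an amino group each. C6-C9 forms, and that closes a ring of four atoms. C5-C9 drops to a single bond, C5-C2 rises to a double bond, and C2-C6 drops to a single bond.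

Now the reasoning toward the barrier. The forecaster reasoned that building a four-membered ring and giving up the conjugation of the diene should be costly. It thought the hydroxy group on C5 and the amino group on C2 would polarize the diene, and it expected this to take something off the cost. The forecaster held that the amino group on C6 and the methyl group on C9 would have to turn past each other, which it expected to add something back. The forecaster assumed that the open chain would rest in an extended form, so that reaching the folded form should count toward the climb as well. As for the look of the saddle point, the forecaster pictured the two chain ends still some way apart and the twist of the ends partway through, and it guessed a central transition state.

Then the calculation. On the course of the reaction, the path runs in one stage. The geometry of the saddle point has C6-C9 measuring 2.32 Å at the transition state, and the closed ring has C6-C9 measuring 1.60 Å at the product end of the path. A word on terms is needed here: by bond order is meant the Wiberg bond order in the IAO basis, by charge the IAO charge, at B3LYP-D3(BJ)/def2-SVP. The calculation gives C6-C9 with a bond order of 0.47 at the transition state, and C6-C9 has made 48% of its change in bond order. Around the ring it finds C5-C9 with a bond order of 1.26, C5-C2 with a bond order of 1.45 and C2-C6 with a bond order of 1.20. For the energies one convention applies: unless something else is named, an energy here is an electronic energy at ωB97M-V/def2-TZVP on geometries from B3LYP-D3(BJ)/def2-SVP in the gas phase, and a barrier is counted from the minimum at the reactant end of the path. The calculation gives a barrier of 50.9 kcal/mol in electronic energy above the minimum at the reactant end of the path at ωB97M-V/def2-TZVP//B3LYP-D3(BJ)/def2-SVP in the gas phase. For the whole step it gives a reaction energy of 7.4 kcal/mol in electronic energy between the minima at the two ends of the path at ωB97M-V/def2-TZVP//B3LYP-D3(BJ)/def2-SVP in the gas phase.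

Now the guesses, one at a time. On the distance between the chain ends, the blind forecast of 2.18 Å for C6-C9 at the transition state came out 0.14 Å too short, which counts as a hit. On the place of the saddle point along the path, the blind forecast that the transition state would be central holds: this is a central transition state. On the height of the climb, the blind forecast of 40.0 kcal/mol for the barrier in electronic energy above the minimum at the reactant end of the path at ωB97M-V/def2-TZVP//B3LYP-D3(BJ)/def2-SVP in the gas phase came out 10.9 kcal/mol too low.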